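Student: What happens in this step, bond by bond, and what barrier goes with it?

Tutor: The groups on and beside the reacting atoms can be read straight off the drawn step: `C[C:2](=O)[N:6]1C[CH2:8]1>>C[CH:2]=O.C1[N:6]=[CH:8]1`. Its class: steps of two public data sets, computed anew, in which bonds between the same elements form, break and change their order in the same pattern.

The molecule on the left is an aziridine, a saturated ring of three atoms: the nitrogen N6, the carbon C8 and a further carbon, a methylene that carries no label. The ring nitrogen bears an acetyl group, and C2 is the carbonyl carbon of that group. C2 holds a methyl group and a doubly bonded oxygen, and its remaining bond runs to N6. N6 therefore has three single bonds, to C2 and to its two ring neighbours, and bears no hydrogen. C8 is a methylene too, bonded to N6 and to the unlabelled ring carbon, and H8 is one of its two hydrogens. No formal charge is drawn on any atom, on either side of the reaction.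

Now the changes. The C2-N6 bond breaks, so the acetyl group leaves the ring nitrogen. The C8-H8 bond breaks and the C2-H8 bond forms, so H8 passes from a ring carbon to the carbonyl carbon. The N6-C8 bond rises to a double bond. At the saddle point, C2, H8, C8 and N6 form a ring of four atoms. The bonds from C2 to its oxygen and its methyl group stay as drawn, and so do both ring bonds of the unlabelled methylene carbon. Two molecules leave the step: acetaldehyde, `CC=O`, whose carbonyl carbon now bears H8, and a three-membered ring with a new carbon-nitrogen double bond, `[CH:8]1=[N:6]C1`, in which C8 bears one hydrogen and N6 bears none.

On geometries from B3LYP-D3(BJ)/def2-SVP throughout: electronic energies in the gas phase, with barriers from the minimum at the reactant end of the path. At B3LYP/def2-SVP this step's barrier is 89.2 kcal/mol, at B3LYP-D3(BJ)/def2-SVP 88.6 kcal/mol: a move by -0.6 kcal/mol. Over 86 steps of the class, computed alike, that change has a median of -0.3 kcal/mol; its middle eight tenths run from -0.7 kcal/mol to +0.2 kcal/mol: this step lies inside that span. The class's median move, -0.3 kcal/mol, is small: what counts on a next step of this class computed alike is the allowance: the barrier at B3LYP/def2-SVP with the median added came within 0.5 kcal/mol of the barrier at B3LYP-D3(BJ)/def2-SVP in eight of ten or more of these steps. For this step too the sum came within the allowance: 88.9 kcal/mol, 0.3 kcal/mol from its barrier at B3LYP-D3(BJ)/def2-SVP; with nothing added the two barriers lie 0.6 kcal/mol apart; this step is itself among the 86 steps counted.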